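`O=[C:1]1[O:2][C@@H:5]2[CH:10]=[CH:7][C@@:8]1(Cl)[C:3](c1ccco1)=[CH:6]2>>O=[C:1]=[O:2].Cl[c:8]1[cH:7][cH:10][cH:5][cH:6][c:3]1-c1ccco1`

`CC(C)(C)[C:3]1=[CH:6][C@@H:5]2[O:2][C:1](=O)[C@@:8]1(Cl)[CH:7]=[CH:10]2>>O=[C:1]=[O:2].CC(C)(C)[c:3]1[c:8](Cl)[cH:7][cH:10][cH:5][cH:6]1`

Each of the two reactions drawn here, read from left to right, is a retro-Diels-Alder loss of carbon dioxide from the bicyclic adduct of a 2-pyrone and an alkyne.

The 2-furyl member and the tert-butyl member share one core: a bicyclic lactone whose bridgehead atoms, C5 and C8, are joined by three two-atom bridges. The lactone bridge consists of the carbonyl carbon C1, bonded to C8, and the ring oxygen O2, bonded to C5. A second bridge is the double bond between C7 and C10, and the third is the double bond between C3 and C6. C5 carries a hydrogen atom and C8 a chlorine atom. In both reactions two bonds break, C8-C1 and C5-O2, and none forms. O2-C1 rises to a double bond in the same step. The lactone bridge leaves as carbon dioxide, made up of C1, O2 and the carbonyl oxygen. The one group that differs stands on C3. In the 2-furyl member it is a five-membered ring containing one oxygen atom, attached through the carbon next to that oxygen. In the tert-butyl member it is a quaternary carbon bearing three methyl groups. C3 is an end of neither breaking bond; it is directly bonded to C8, an end of C8-C1, and is linked to C5 through C6. The atoms C3, C6, C5, C10, C7 and C8 make up the benzene ring of the second product, with chlorine on C8 and the varied group on the adjacent C3.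

Either member's barrier starts from the reactant at its lowest located minimum; each structure is the one optimised in the gas phase, with the solvent model added by a single-point calculation; a gap is called only where it is larger than 1.0 kcal/mol; the barriers are given in electronic energy, all of them at B3LYP-D3(BJ)/def2-SVP.

The 2-furyl member's barrier stands at 12.5 kcal/mol and the tert-butyl member's at 13.6 kcal/mol in the gas phase, a gap of 1.1 kcal/mol with the 2-furyl member as the lower.

In a conductor-like polarizable continuum model of toluene one finds a barrier of 12.0 kcal/mol for the 2-furyl member and of 13.2 kcal/mol for the tert-butyl member; the gap is 1.2 kcal/mol, and the lower barrier is the 2-furyl member's.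

Set against the gas phase, the conductor-like model of toluene moves the 2-furyl member's barrier by -0.5 kcal/mol and the tert-butyl member's by -0.4 kcal/mol; with its sign, as the tert-butyl member's barrier less the 2-furyl member's, the gap reads +1.1 kcal/mol and then +1.2 kcal/mol: a move of 0.1 kcal/mol.

Over 329 counted pairs, made of 247 reactions of this class, a gap moves by 0.2 kcal/mol in the median where a barrier moves by 0.5 kcal/mol (sizes alone), and by 0.4 kcal/mol or less in eight pairs of ten; of the 129 pairs whose gap is called in the gas phase, the order in the conductor-like model of toluene is the same in 115, the reverse in none and too close to call in 14; this pair is among those counted.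

Where a further pair of the class comes in, the gap in the conductor-like model of toluene is estimated as the gap in the gas phase, plus or minus 0.4 kcal/mol in eight cases of ten; a barrier by itself moves by 0.5 kcal/mol in the median, at least twice as far as a gap (0.2 kcal/mol); how true the continuum model is lies outside these numbers.

The gap of this pair moves by 0.1 kcal/mol, which lies within the 0.4 kcal/mol that covers eight cases of ten; and the order stands: the lower barrier is the 2-furyl member's in the gas phase and in the conductor-like model of toluene.

How often such an estimate holds was counted on some computed cases of the class; for further cases it may hold less often.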